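Look at the groups around the reacting atoms in the drawing: `O=C(c1cc(c(OC)c(c1)OC)OC)c1nc(Nc2ccc(c([c:8]2)OC[CH:4]=[CH2:5])OC)nc2ccsc21>>c1(C(=O)c2c3sccc3nc(n2)Nc2ccc(OC)c3OC[C@@H:4]([CH2:5])[c:8]23)cc(OC)c(OC)c(c1)OC`. What sits next to C8? It is the ring carbon that carries the radical. One neighbouring ring carbon holds the amino nitrogen that links to the fused ring system, and the other holds the ether oxygen. The ring carbon beyond that oxygen bears a methoxy group. And C4? It is the inner carbon of the alkene, joined to a methylene group that is bonded to the same ether oxygen, while C5 is the terminal methylene. C8 and C4 are therefore tied together through a ring carbon, the oxygen and that methylene, so a bond between them closes a ring.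

Which bonds change? C4-C8 forms, and C5-C4 drops to a single bond, and in the product the radical stands on C5. What happens here is an attack of an aryl radical on an allyl group that makes a five-membered ring.

How close are the two carbons at the transition state? The computed structure shows C4-C8 of length 2.35 Å at the transition state. And the alkene bond, what happens to it across the three structures? The calculation gives C5-C4 at 1.32 Å at the reactant end of the path, C5-C4 measuring 1.34 Å at the saddle and C5-C4 measuring 1.48 Å at the end of the path. The new ring bond appears with C4-C8 at 1.52 Å at the product end.

Now for the energies: the scale is gas-phase free energy (Grimme's treatment of low modes, 298 K, 1 atm), from the path's first minimum. Behind geometries and energies stands a neural network potential, OrbMol v2. How high is the climb to the saddle point? The step faces a 2.1 kcal/mol barrier. And how does the product compare with the reactant? The calculation assigns the step a reaction energy of -34.9 kcal/mol, between the path's two minima. The barrier comes from a single initial conformer. The potential imitates ωB97M-V with def2-TZVPD.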